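Where on its path does the saddle point of `Clc1ccc([C:3]#[N+:7][S-:5])cc1.C[Se][CH:9]=[CH2:4]>>C[Se][C@@H:9]1[C:3](c2ccc(Cl)cc2)=[N:7][S:5][CH2:4]1` lie, and where does that position stand among the steps of its class?

Two new bonds have to be made, C3-C9 and S5-C4, and none has to be broken outright: C3-N7 drops to a double bond and C9-C4 drops to a single bond. The step drawn here, read from left to right, is a 1,3-dipolar cycloaddition of a nitrile sulfide to an alkene.

The nitrile sulfide is a chain of three atoms, C3, N7 and S5. As drawn, C3 is joined to N7 by a triple bond, and N7 is joined to S5 by a single bond. N7 carries the formal positive charge and S5 the formal negative charge. C3 bears a para-chlorophenyl group as its one substituent, so an aryl ring stands directly on a reacting atom. S5 stands at the end of the chain and bears no group.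

The alkene has two carbons, C9 and C4, joined by a double bond. C9 carries one hydrogen and a selenium atom, and that selenium carries a methyl group. C4 is a methylene end with two hydrogens and no other group.

The drawn product shows which end meets which. C3, the carbon with the aryl ring, is bonded to C9, the carbon with the selenium, and S5 is bonded to the methylene carbon C4. N7 and S5 stay joined to each other. C3 now holds the aryl ring, C9 and a double bond to N7. S5 holds two single bonds, one to N7 and one to C4. C9 holds its hydrogen, the selenium, C3 and C4, and it is drawn as a stereocentre with one configuration.

The product is a five-membered ring of three carbons, one nitrogen and one sulfur, and it carries no formal charges. The aryl group and the methylselanyl group stand outside this ring, on neighbouring ring carbons. Every atom of both reactants is still present in the product.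

Counted from the complex of the two partners, the energies are electronic, at B3LYP-D3(BJ)/def2-SVP in the gas phase; how far a bond has come is measured by the share made of its change in Wiberg bond order from end to end of the path. 13.7 kcal/mol is the barrier, -37.5 kcal/mol the reaction energy. The saddle point in numbers: C3-C9 2.28 Å (bond order 0.28) and S5-C4 2.66 Å (bond order 0.29). At the saddle point the two forming bonds have come 29% of their way on the mean; its class, 410 steps computed alike, has a median of 27%, with eight of ten from 22% to 32%: this step lies inside that span. These steps split at their median reaction energy, -33.6 kcal/mol: the more downhill half has its saddle points at a median of 26%, the other half at 29%: in this class the bonds have come less far at the saddle points of the more downhill steps; this step is of the more downhill half. Three classes computed alike, in the order of their median reaction energies, each with that median and with the median of how far the bonds have come at its saddle points: this step's own class, 410 steps: -33.6 kcal/mol, 27%; 94 steps of the kind a six-electron ring closure of a dienylketene to a cyclohexa-2,4-dienone: -28.2 kcal/mol, 28%; 32 steps of the kind a [2+2] cycloreversion of a cyclobutanone to a ketene and an alkene: +22.7 kcal/mol, 52%. Within 5 points of the median of this step's class: there lie eight of ten or more of its steps, and so much a next step of the class has to allow for; less far the more downhill that next step is. With the geometries unchanged, a better level, ωB97M-V/def2-TZVP, gives this step a reaction energy of -46.4 kcal/mol. At ωB97M-V/def2-TZVP the median reaction energy for this step's class would be about -44 kcal/mol in place of -33.6 kcal/mol.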